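Both reactions carry a formyl group from oxygen to nitrogen within one molecule, and the reacting atoms are the same four in each. In the methyl member, `C/[C:3](=[N:5]\O)[O:4][CH:7]=O`, the formyl carbon C7 is bound to O4, O4 to C3, and C3 is doubly bound to N5, which bears a hydroxyl group. On the way to `C[C:3]([N:5](O)[CH:7]=O)=[O:4]`, C7-N5 forms and C7-O4 breaks, while C3-O4 rises to a double bond and C3-N5 drops to a single bond. The atoms C7, O4, C3 and N5 close a ring of four at the transition state.

The amino member, `N/[C:3](=[N:5]\O)[O:4][CH:7]=O`, goes to `N[C:3]([N:5](O)[CH:7]=O)=[O:4]` by the same changes. The one difference is the group on C3, methyl in one case and amino in the other. C3 itself neither gains nor gives up a bond as drawn, but it is joined directly to both O4 and N5, the two atoms between which C7 travels. What does this exchange do to the height of the barrier? Which of the reacting atoms registers it at the transition state, and where does the step end?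

For the energies, what follows is electronic energy at ωB97M-V/def2-TZVP on geometries from B3LYP-D3(BJ)/def2-SVP in the gas phase wherever nothing else is named, with each barrier counted from the minimum at the reactant end of the path. The calculation finds that going from the methyl member to the amino member lowers the barrier in electronic energy above the minimum at the reactant end of the path at ωB97M-V/def2-TZVP//B3LYP-D3(BJ)/def2-SVP in the gas phase by 3.4 kcal/mol, from 27.4 kcal/mol to 24.0 kcal/mol. On the geometry's own footing the calculation gives a barrier of 26.3 kcal/mol in electronic energy above the minimum at the reactant end of the path at B3LYP-D3(BJ)/def2-SVP in the gas phase for the methyl member. For the other reactant it gives a barrier of 22.8 kcal/mol in electronic energy above the minimum at the reactant end of the path at B3LYP-D3(BJ)/def2-SVP in the gas phase for the amino member.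

The transition states can now be set side by side. For this purpose the charges are IAO charges and the bond orders are of Wiberg's kind, in the IAO basis, at B3LYP-D3(BJ)/def2-SVP. As to the place of the saddle point along the path, the transition state is central in both members. For the forming and breaking bonds and for the migrating carbon and the oxygen it leaves, the calculation finds that the two members are about the same in the mean share of their change in bond order that the two forming and breaking bonds have made, the charge on C7, the charge on O4 and the synchronicity, all at the transition state. That leaves N5, the atom that receives C7 and a direct neighbour of the varied position. There the calculation finds that the charge on N5 at the transition state of the amino member, -0.21 e, is more negative than that at the transition state of the methyl member, -0.13 e.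

At the end of the step, the calculation finds that the reaction energy in electronic energy between the minima at the two ends of the path at ωB97M-V/def2-TZVP//B3LYP-D3(BJ)/def2-SVP in the gas phase for the amino member, -10.1 kcal/mol, is lower than that for the methyl member, -4.1 kcal/mol.

Which charge on N5 goes with which barrier in this pair? In this pair the lower barrier in electronic energy above the minimum at the reactant end of the path at ωB97M-V/def2-TZVP//B3LYP-D3(BJ)/def2-SVP in the gas phase goes with the more negative charge on N5 at the transition state.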